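`CO[C:9]1=[C:1](Cl)[CH2:8][O:4][C:5](=O)[CH2:7]1>>CO[C:9]([C:1](Cl)=[CH2:8])=[CH2:7].O=[C:5]=[O:4]`

`O=C[C:9]1=[C:1](Cl)[CH2:8][O:4][C:5](=O)[CH2:7]1>>O=C[C:9]([C:1](Cl)=[CH2:8])=[CH2:7].O=[C:5]=[O:4]`

Each of the two reactions drawn here, read from left to right, is a retro-hetero-Diels-Alder loss of carbon dioxide from a 3,6-dihydro-2-pyranone to a diene.

Same in both reactions: the ring, the chlorine and the bond changes. Each starting molecule is a six-membered ring ester, with the ring running C9, C1, C8, O4, C5, C7 and back to C9. C9-C1 is the ring's double bond, and C1 carries the chlorine. C7 and C8 are methylene carbons. C5 is the ester carbon, with O4 in the ring and a second oxygen outside it.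

Two bonds break, C7-C5 and C8-O4, and no new bond forms between atoms that were apart. C7-C9 rises to a double bond, and so does C1-C8. C9-C1 drops to a single bond. O4-C5 rises to a double bond.

The one change sits on C9: the methoxy member has a methoxy group there, bound through its oxygen, and the formyl member has a formyl group, bound through its carbon. C9 keeps both ring neighbours and is bonded directly to C7, one end of the breaking C7-C5 bond.

The products are carbon dioxide, built from C5, O4 and the second oxygen, and an open diene. Its chain runs C7, C9, C1, C8, with methylene ends at C7 and C8, chlorine on C1, and the methoxy or formyl group still on C9.

One set of geometries, from B3LYP-D3(BJ)/def2-SVP, serves both kinds of energy, and the harmonic frequencies come from there too; the level and the medium stay the same throughout: B3LYP-D3(BJ)/def2-SVP, in the gas phase; the zero of both barriers is the reactant at its lowest located minimum; two barriers that lie 1.0 kcal/mol or less apart count as too close to call; for the free energies every molecule counts as an ideal gas at 1 atm and 298.15 K.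

In electronic energy, the methoxy member has a barrier of 32.5 kcal/mol and the formyl member one of 47.2 kcal/mol; between the two lies a gap of 14.7 kcal/mol, the methoxy member being the lower.

In free energy the barrier is 31.0 kcal/mol for the methoxy member and 44.9 kcal/mol for the formyl member; the gap is 13.9 kcal/mol, and the lower barrier is the methoxy member's.

From electronic energy to free energy the methoxy member's barrier moves by -1.5 kcal/mol and the formyl member's by -2.3 kcal/mol; with its sign, as the formyl member's barrier less the methoxy member's, the gap reads +14.7 kcal/mol and then +13.9 kcal/mol: a move of 0.8 kcal/mol.

Among 387 counted pairs that 306 reactions of the class form, a barrier's move has a median size of 2.1 kcal/mol, a gap's move one of 0.5 kcal/mol, and eight of ten gaps move by no more than 1.1 kcal/mol; of the 267 pairs whose gap is called in electronic energy, the order is kept in free energy by 242, turned round by 1 and too close to call for 24; this pair is among those counted.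

Where a further pair of the class comes in, the estimate of the gap in free energy is the gap in electronic energy, to within 1.1 kcal/mol in eight cases of ten; a barrier by itself moves by 2.1 kcal/mol in the median, at least twice as far as a gap (0.5 kcal/mol); these numbers leave aside how near the harmonic treatment comes to the truth.

The gap of this pair moves by 0.8 kcal/mol, which lies within the 1.1 kcal/mol of eight in ten; the order of the two holds, with the methoxy member the lower in electronic energy as in free energy.

How often such an estimate holds was counted on some computed cases of the class; for further cases it may hold less often.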